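Bonds to make and break, reading from `c1ccc(-[c:9]2nc[cH:2][n:7][n:3]2)cc1.C[C:1]#[C:6]Br>>C[c:1]1[cH:2]cn[c:9](-c2ccccc2)[c:6]1Br.[N:7]#[N:3]`: C9-C6 and C2-C1 form, C9-N3 and N7-C2 break. As drawn, from left to right, this step is a Diels-Alder reaction of a triazine or pyridazine with an alkyne in which dinitrogen leaves in the same kinetic step. From the saddle point the path followed at this level leads down to the aromatic ring and dinitrogen and passes the bicyclic adduct's geometry without stopping at a minimum.

Now who is who. One molecule is a six-membered triazine ring carrying a phenyl group on C9. Going round the ring from C9: N3, N7, C2, an unlabelled carbon with its hydrogen, an unlabelled nitrogen, then back to C9. N3 and N7 are neighbours, C2 bears one hydrogen, and C9 and C2 stand opposite each other in the ring. The other molecule is a short alkyne: C1 and C6 are joined by the triple bond, C1 bears a methyl group and C6 bears a bromine atom. Pairing by the labels: C6, the bromine end, goes to C9, the carbon with the phenyl group, and C1, the methyl end, goes to C2, the carbon with the hydrogen. N3 and N7, still bonded to each other, leave the ring as dinitrogen, with a triple bond between them. The new ring is a six-membered pyridine, and its one nitrogen is the unlabelled ring nitrogen of the triazine. In it C9 bears the phenyl group and is bonded to C6, which bears the bromine; C1 bears the methyl group and is bonded to C2, which bears the hydrogen. C6-C1, the triple bond of the alkyne, is now a ring bond.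

Electronic energies in the gas phase, barriers from the separated molecules; both levels on geometries from B3LYP-D3(BJ)/def2-SVP. The barrier of this step: 21.0 kcal/mol at B3LYP-D3(BJ)/def2-SVP; 25.2 kcal/mol at ωB97M-V/def2-TZVP; the move, +4.2 kcal/mol. In its class 296 steps are computed alike, median move +4.1 kcal/mol; eight of ten moves range from +3.0 kcal/mol to +6.4 kcal/mol: this step lies inside that span. For a next step computed alike, put the ωB97M-V/def2-TZVP barrier at the B3LYP-D3(BJ)/def2-SVP barrier plus the class's median, allowance 2.3 kcal/mol: the sum lay that near in eight of ten or more of the steps counted. Left as they are, this step's two barriers are 4.2 kcal/mol apart; once the median is added the distance is 0.1 kcal/mol (the sum: 25.1 kcal/mol): within the allowance. The 296 steps counted include this step.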